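`C[C@:5]1(c2cccc(C#N)c2)[CH:6]=[CH:8][O:3]1`

Start with the substituents. C5 carries a methyl group and a phenyl ring, and that phenyl ring bears a cyano group meta to its link to C5. C5 also holds O3 and C6, giving four different groups on one carbon, and the reactant is drawn with a defined configuration there. C6 and C8 each carry one hydrogen and otherwise only their neighbours in the ring. O3 has no substituent: it is bonded to C5 and C8 alone. The whole reaction as drawn: `C[C@:5]1(c2cccc(C#N)c2)[CH:6]=[CH:8][O:3]1>>C/[C:5](c1cccc(C#N)c1)=[CH:6]/[CH:8]=[O:3]`. The step drawn here, read from left to right, is a four-electron ring opening of a 2H-oxete.

The reactant is a neutral molecule with two rings: the aromatic ring of the substituent and a ring of four atoms, three carbons and one oxygen. That ring of four atoms holds one double bond. In the reactant, C8-C6 is this double bond, while O3-C5, O3-C8 and C6-C5 are single bonds.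

Now go from left to right through the bonds. O3-C5 breaks. This is the one bond lost in the step, and no new bond forms between atoms that were apart, so the product is an isomer of the reactant and an open chain takes the place of the ring. C8-C6 drops to a single bond. C6-C5 rises to a double bond. O3-C8 rises to a double bond.

Reading along the chain of the product: C5 holds the methyl group and the phenyl ring and is double-bonded to C6; C6 has its hydrogen and is singly bonded to C8; C8 has its hydrogen and is double-bonded to O3. C8 is now an aldehyde carbon, and O3 is its carbonyl oxygen, bonded to C8 alone. C5 is no longer a stereocentre in the product, since it has three neighbours there. All the listed bond changes lie among O3, C5, C6 and C8. The methyl group, the phenyl ring and the cyano group are drawn the same on both sides, and the product is neutral as well.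

At B3LYP-D3(BJ)/def2-SVP in the gas phase: electronic energies, counted from the minimum at the reactant end of the path; a bond's progress is the share made of its change in Wiberg bond order between the path's two ends. The barrier comes to 22.3 kcal/mol, the reaction energy to -25.8 kcal/mol. The saddle point has O3-C5 at 2.07 Å (bond order 0.42). At the saddle point the breaking bond has come 58% of its way; its class, 209 steps computed alike, has a median of 48%, with eight of ten from 45% to 57%: this step lies at the upper edge of that span, within a point of its end. Halved at the median of their reaction energies, -27.6 kcal/mol, these steps show a median of 48% at the saddle points of the more downhill half and of 50% in the other half: 2 points apart, the more downhill half the less far along, but step by step the tie is weak (a correlation of +0.23 between reaction energy and progress; under +0.50): in this class the two halves do not part clearly; this step is of the less downhill half. Three classes, computed alike and ordered by their median reaction energies, each with that median and, behind it, the median of how far the bonds have come at its saddle points: 145 steps of the kind a 1,3-dipolar cycloaddition of an azide to an alkyne: -66.6 kcal/mol, 22%; this step's own class, 209 steps: -27.6 kcal/mol, 48%; 409 steps of the kind a retro-hetero-Diels-Alder loss of carbon dioxide from a 3,6-dihydro-2-pyranone to a diene: -0.4 kcal/mol, 53%. Within 9 points of the median of this step's class: there lie eight of ten or more of its steps, and so much a next step of the class has to allow for.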